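In `F[C:9]([CH:4]=[CH2:8])=[CH2:7].FC(F)[CH:2]=[O:1]>>FC(F)[C@@H:2]1[CH2:8][CH:4]=[C:9](F)[CH2:7][O:1]1`, a fluorine sits on C9, an inner carbon of the diene, and C9 is bonded to the methylene end C7. The other inner carbon, C4, carries one hydrogen and is bonded to the methylene end C8. The aldehyde carbon C2 carries a difluoromethyl group and is double-bonded to O1. Two bonds form, C8-C2 and C7-O1, and a six-membered ring closes that holds O1. C4-C9 rises to a double bond, while C8-C4, C9-C7 and C2-O1 each drop to a single bond.

The step drawn here, read from left to right, is a hetero-Diels-Alder reaction of a diene with a heterodienophile.

From these structures the forecaster reasoned that the difluoromethyl group would pull electron density from the carbonyl. That pull should make the aldehyde a better two-atom partner than an unsubstituted aldehyde, and it should lower the barrier relative to a plain case. The forecaster expected an exothermic reaction energy from the conversion of two pi bonds into two sigma bonds. It reasoned that the strong carbonyl pi bond would make this release smaller than in an all-carbon case.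

For the energies of this step, here the level is ωB97M-V/def2-TZVP//B3LYP-D3(BJ)/def2-SVP in the gas phase, energies are told in electronic energy and a barrier is measured from the separated molecules, save where something else is named. The calculation arrives at a barrier that comes to 23.2 kcal/mol above the separated molecules, in electronic energy at ωB97M-V/def2-TZVP//B3LYP-D3(BJ)/def2-SVP in the gas phase. Concerning this climb, the blind forecast of 24.0 kcal/mol for the barrier in electronic energy above the separated molecules at ωB97M-V/def2-TZVP//B3LYP-D3(BJ)/def2-SVP in the gas phase lies 0.8 kcal/mol over the calculated value and counts as a hit.

The same saddle point can be quoted in other kinds of energy. With zero-point energy included, the step shows a barrier that comes to 25.0 kcal/mol above the separated molecules, in electronic energy with zero-point energy at ωB97M-V/def2-TZVP//B3LYP-D3(BJ)/def2-SVP in the gas phase. Enthalpy brings a barrier that comes to 24.0 kcal/mol above the separated molecules, in enthalpy at ωB97M-V/def2-TZVP//B3LYP-D3(BJ)/def2-SVP in the gas phase.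

The free energy of activation is the difference in free energy between the saddle point and the separated molecules, the quantity that governs the rate of a step.

Turning to free energy, the calculation reports a barrier that comes to 38.2 kcal/mol above the separated molecules, in free energy (harmonic, 1 atm) at ωB97M-V/def2-TZVP//B3LYP-D3(BJ)/def2-SVP in the gas phase. The treatment of the low modes then yields a barrier that comes to 38.7 kcal/mol above the separated molecules, in free energy (low modes after Grimme, 1 atm) at ωB97M-V/def2-TZVP//B3LYP-D3(BJ)/def2-SVP in the gas phase. A change of standard state leaves a barrier that comes to 36.3 kcal/mol above the separated molecules, in free energy (harmonic, 1 M) at ωB97M-V/def2-TZVP//B3LYP-D3(BJ)/def2-SVP in the gas phase. Applied to the low-mode treatment, the same change leaves a barrier that comes to 36.8 kcal/mol above the separated molecules, in free energy (low modes after Grimme, 1 M) at ωB97M-V/def2-TZVP//B3LYP-D3(BJ)/def2-SVP in the gas phase.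

The path ends in the ring. The step has a reaction energy that comes to -29.1 kcal/mol between the minima at the two ends of the path, in electronic energy at ωB97M-V/def2-TZVP//B3LYP-D3(BJ)/def2-SVP in the gas phase. It also has a reaction energy that comes to -28.1 kcal/mol between the minima at the two ends of the path, in electronic energy at B3LYP-D3(BJ)/def2-SVP in the gas phase. The calculation adds a reaction energy that comes to -32.2 kcal/mol between the separate, relaxed molecules of the two sides, in electronic energy at ωB97M-V/def2-TZVP//B3LYP-D3(BJ)/def2-SVP in the gas phase. The blind forecast of -22.0 kcal/mol for the reaction energy in electronic energy between the separate, relaxed molecules of the two sides at ωB97M-V/def2-TZVP//B3LYP-D3(BJ)/def2-SVP in the gas phase lies 10.2 kcal/mol over the calculated value.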